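`C[N:4]1[CH2:7][C@:9](C)(c2cccc(C#N)c2)[C:1]1=O`

Methyl groups sit on N4 and on C9 of the beta-lactam, and C9 also bears a phenyl ring with a cyano group meta to the point of attachment: `C[N:4]1[CH2:7][C@:9](C)(c2cccc(C#N)c2)[C:1]1=O>>C[N:4]=[C:1]=O.C[C:9](c1cccc(C#N)c1)=[CH2:7]`. The step drawn here, read from left to right, is a [2+2] cycloreversion of a beta-lactam to an alkene and an isocyanate. The ring of the single reactant molecule has four atoms, in the sequence N4, C7, C9, C1, and C1 closes it by its bond to N4. C1 is the carbonyl carbon of the lactam and carries the oxygen. C7 is the methylene carbon of the ring, with two hydrogens and no other substituent. C9 is a quaternary carbon and the one stereocentre of the molecule. The product side holds two molecules. One is methyl isocyanate, built from N4, C1, the carbonyl oxygen and the methyl group of N4. The other is the alkene, whose methylene end is C7 and whose disubstituted end is C9. Two bonds of the ring break, C9-C1 and C7-N4. These two stand opposite each other in the ring, so the ring atoms part into the pair C7 and C9 and the pair N4 and C1. C9-C7 rises to a double bond, and N4-C1 rises to a double bond. C1 ends up with double bonds to N4 and to the oxygen. The aryl ring stands directly on C9, so in the alkene it is attached to a carbon of the double bond. The cyano group sits on no ring atom of the lactam. Neither product has a stereocentre. Each reaction energy is the difference between the separate, relaxed molecules of the two sides: what the product side has, less what the reactant side has; the class is one in which one molecule becomes two; a single level serves throughout, B3LYP-D3(BJ)/def2-SVP in the gas phase, for geometries and harmonic frequencies too; the free energies refer to 298.15 K and to ideal gases at 1 atm each; by the entropy term is meant minus the temperature times the step's change of entropy: plus where entropy falls, minus where it rises. A correction of -17.3 kcal/mol leads from this step's reaction energy of 17.1 kcal/mol in electronic energy to -0.2 kcal/mol in free energy. By itself the entropy term is -14.7 kcal/mol: each of the two products has translation and rotation of its own, where the one reactant had a single share; the remaining -2.6 kcal/mol of the correction comes from zero-point energy and thermal enthalpy. For the 8,900 computed steps of whatever class in which one molecule becomes two, the largest with 27 non-hydrogen atoms, the corrections have their median at -15.2 kcal/mol; -17.1 kcal/mol to -13.4 kcal/mol holds four in five; a step of an unknown class can go by the rule by the count of molecules: take 15.2 kcal/mol off its electronic reaction energy, with a margin of 1.9 kcal/mol. The margin is too narrow for some kinds of splitting, though, which take off about 18 kcal/mol. In this one class 46 steps are counted: median correction -16.8 kcal/mol, four fifths of them between -17.9 kcal/mol and -16.2 kcal/mol; the step told here stands inside that range. Knowing the class sharpens the estimate: take 16.8 kcal/mol off the electronic reaction energy of a further step to reach the one in free energy, margin 1.1 kcal/mol, which is that range's greatest distance from the median and holds at least four in five of the counted corrections; a margin here is on the correction alone, not on the reaction energy's own accuracy. For this step the count of molecules alone leads to 1.9 kcal/mol, the calculation to -0.2 kcal/mol: a gap of 2.1 kcal/mol, outside the count's margin of 1.9 kcal/mol. By the class's rule the estimate is 17.1 kcal/mol less 16.8 kcal/mol, or 0.3 kcal/mol: a gap of 0.5 kcal/mol to the computed -0.2 kcal/mol, inside that rule's margin of 1.1 kcal/mol; on this step the class's rule is the closer of the two.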